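The isopropyl member: `CC(C)[C:10]1=[C:4](Cl)[C:5](=[O:6])[C:8](=[O:2])[O:3]1>>CC(C)[C:10]([C:4](Cl)=[C:5]=[O:6])=[O:3].[C-:8]#[O+:2]`

The 4-fluorophenyl member: `Fc1ccc([C:10]2=[C:4](Cl)[C:5](=[O:6])[C:8](=[O:2])[O:3]2)cc1>>[O+:2]#[C-:8].Fc1ccc([C:10](=[O:3])[C:4](Cl)=[C:5]=[O:6])cc1`

Read from left to right, both reactions drawn here are of one class: each is a loss of carbon monoxide from a furan-2,3-dione to an alpha-oxoketene.

In both members the same five-membered ring reacts: O3, C8, C5, C4 and C10, one oxygen and four carbons. C10 and C4 are joined by the ring's carbon-carbon double bond, and C4 bears a chlorine atom. C5 carries O6 and C8 carries O2, each as a carbonyl group, and these two carbonyl carbons are bonded to each other. O3 links C8 to C10. Two bonds break, O3-C8 and C8-C5, and no new bond forms. C8 departs with O2 as carbon monoxide, and C8-O2 is the triple bond of that molecule. An open chain remains. The O3-C10 bond rises to a double bond, the C4-C10 bond drops to a single bond, and the C5-C4 bond rises to a double bond. C10 becomes a ketone carbon, while C4, C5 and O6 make up the ketene unit, with the chlorine still on C4. One group differs, and it stands on C10. In the isopropyl member C10 carries an isopropyl group, bonded through its central carbon. In the 4-fluorophenyl member C10 carries a benzene ring with a fluorine atom para to the ring carbon bonded to C10. C10 holds neither breaking bond: it is the ring neighbour of O3, one end of O3-C8, and its own bonds to O3 and C4 change order. The products are carbon monoxide and, in each member, an alpha-oxoketene that keeps the varied group on C10.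

Two barriers that lie 1.0 kcal/mol or less apart count as too close to call; the kind of energy and the level stay the same throughout: electronic energy, at B3LYP-D3(BJ)/def2-SVP; the geometries come from the gas phase for both media; the two barriers have the same kind of zero: the reactant at its lowest located minimum.

The isopropyl member's barrier stands at 30.7 kcal/mol and the 4-fluorophenyl member's at 35.4 kcal/mol in the gas phase; the gap is 4.7 kcal/mol, and the lower barrier is the isopropyl member's.

In a conductor-like polarizable continuum model of acetonitrile the calculation gives 34.2 kcal/mol for the isopropyl member and 38.4 kcal/mol for the 4-fluorophenyl member; the gap is 4.2 kcal/mol, and the lower barrier is the isopropyl member's.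

The change from the gas phase to the conductor-like model of acetonitrile moves the isopropyl member's barrier by +3.5 kcal/mol and the 4-fluorophenyl member's by +3.0 kcal/mol; the gap between the two, counted as the 4-fluorophenyl member's barrier less the isopropyl member's, changes from +4.7 kcal/mol to +4.2 kcal/mol, by 0.5 kcal/mol.

Across 345 counted pairs of 238 reactions in this class, a single barrier moves by a median of 3.0 kcal/mol, the gap of a pair by a median of 0.4 kcal/mol, signs left aside; eight of ten gaps stay within 0.9 kcal/mol; of the 196 pairs whose gap is called in the gas phase, the order in the conductor-like model of acetonitrile is the same in 183, the reverse in none and too close to call in 13; the count takes in this pair too.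

Should a further pair of this class come up, what the gap is in the gas phase serves as the estimate in the conductor-like model of acetonitrile, and eight of ten stay within 0.9 kcal/mol of that; a barrier by itself moves by 3.0 kcal/mol in the median, at least twice as far as a gap (0.4 kcal/mol); these numbers leave aside how near the continuum model comes to the truth.

This pair's gap moves by 0.5 kcal/mol, within the allowance of 0.9 kcal/mol; and the order stands: the lower barrier is the isopropyl member's in the gas phase and in the conductor-like model of acetonitrile.

How often such an estimate holds was counted on some computed cases of the class; for further cases it may hold less often.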